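`CC[C:8]#[N+:5][N-:6]c1ccccc1.C[C:3]#[CH:7]>>CC[c:8]1[n:5][n:6](-c2ccccc2)[cH:7][c:3]1C`

`CC[C:8]#[N+:5][N-:6]c1ccccc1.CO[C:3]#[CH:7]>>CC[c:8]1[n:5][n:6](-c2ccccc2)[cH:7][c:3]1OC`

The two reactions drawn here belong to one class: read from left to right, each is a 1,3-dipolar cycloaddition of a nitrile imine to an alkyne.

Same in both: the nitrile imine. Its three-atom chain runs C8, N5, N6. C8 carries an ethyl group and is joined to N5 by a triple bond, N5 has the formal positive charge, and N6 has the formal negative charge and carries a phenyl group. Also the same: the partner is a terminal alkyne, with the triple bond C3-C7 and a hydrogen on C7. In both reactions two bonds form, C8-C3 and N6-C7, and no drawn bond breaks. A five-membered ring closes through C8, N5, N6, C7 and C3. C8-N5 and C3-C7, triple bonds in the reactants as drawn, are ring bonds in the product.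

The one change is the group on C3. The methyl member has a methyl group there; the methoxy member has a methoxy group, bound through its oxygen. In each member that group stands directly on an atom of a forming bond, C3 of C8-C3, and one atom away from C7.

Each product is a pyrazole with the phenyl group on N6, the ethyl group on C8 and a hydrogen on C7. C3 of the ring keeps the methyl group in the methyl member and the methoxy group in the methoxy member.

The zero of both barriers is the separated molecules; both levels use one set of geometries, optimised at B3LYP-D3(BJ)/def2-SVP; the kind of energy and the medium stay the same throughout: electronic energy, in the gas phase; two barriers that lie 1.0 kcal/mol or less apart count as too close to call. At B3LYP/def2-SVP the calculation gives 12.8 kcal/mol for the methyl member and 9.7 kcal/mol for the methoxy member; the methoxy member's is the lower by 3.1 kcal/mol. For the methyl member the barrier at B3LYP-D3(BJ)/def2-SVP is 6.2 kcal/mol, for the methoxy member it is 3.6 kcal/mol, a gap of 2.6 kcal/mol with the methoxy member as the lower. With the change of level the methyl member's barrier moves by -6.6 kcal/mol and the methoxy member's by -6.1 kcal/mol; the gap between the two, counted as the methoxy member's barrier less the methyl member's, changes from -3.1 kcal/mol to -2.6 kcal/mol, by 0.5 kcal/mol. Over 35 counted pairs, made of 56 reactions of this class, by size, the median move is 6.2 kcal/mol for a barrier and 0.8 kcal/mol for a gap, and eight gaps of ten move by 1.0 kcal/mol or less; where the gap is called at B3LYP/def2-SVP, in 21 pairs, the order holds at B3LYP-D3(BJ)/def2-SVP in 15, turns in none and is too close to call in 6; the count takes in this pair too. Should a further pair of this class come up, the gap at B3LYP-D3(BJ)/def2-SVP is usually found within 1.0 kcal/mol of the gap at B3LYP/def2-SVP; a single barrier is another matter: its median move, 6.2 kcal/mol, is at least twice the gap's, 0.8 kcal/mol; how true either level is lies outside these numbers. The gap of this pair moves by 0.5 kcal/mol, which lies within the 1.0 kcal/mol that covers eight cases of ten; the methoxy member has the lower barrier at B3LYP/def2-SVP and at B3LYP-D3(BJ)/def2-SVP alike: the order holds.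

How often such an estimate holds was counted on some computed cases of the class; for further cases it may hold less often.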